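Start with what you can read off the drawing: `CO[C:1]1=[CH:4]C(=O)CCC1.FC(F)(F)[C:3](=[O:5])[O:7][OH:2]>>CO[C@@:1]12CCCC(=O)[C@@H:4]1[O:2]2.FC(F)(F)[C:3]([OH:5])=[O:7]`. Look at the left-hand molecule, `CO[C:1]1=[CH:4]C(=O)CCC1`, and find its ring. That ring has six atoms and holds one ketone group. Now the reacting atoms: C1 carries a methoxy group, C4 carries one hydrogen and stands next to the ketone carbon, and the double bond joins C1 and C4. What about the other partner, `[O:5]=[C:3]([O:7][OH:2])C(F)(F)F`? C3 carries a trifluoromethyl group and a doubly bonded O5, and its third neighbour is O7. O7 is linked to O2, and O2 carries H2.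

Now compare the two sides. On the right, O2 is bonded to both C1 and C4: C1-O2 forms and C4-O2 forms. O2-O7 breaks, O2-H2 breaks and H2-O5 forms, so O5 ends up carrying the hydrogen. C1-C4 drops to a single bond. On the peracid's remains, O7-C3 rises to a double bond, and C3-O5 drops to a single bond.

The step drawn here, read from left to right, is an epoxidation of an alkene by a peracid (the Prilezhaev reaction).

The drawing stops there, and two questions stay open. How high is the saddle point of this step? And is that one number, or does it depend on how you compute the energy of the same structures?

You need a convention before any number. Unless something else is named, barriers are counted from the separated molecules and given in electronic energy, in the gas phase, at ωB97M-V/def2-TZVP//B3LYP-D3(BJ)/def2-SVP. The calculation gives the step a 15.6 kcal/mol barrier above the separated molecules, in electronic energy at ωB97M-V/def2-TZVP//B3LYP-D3(BJ)/def2-SVP in the gas phase.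

Now keep the structures and swap only the method for the energy. How far apart do the answers lie? With the saddle point and the minima on both sides kept as optimised at B3LYP-D3(BJ)/def2-SVP, the barrier in electronic energy above the separated molecules in the gas phase comes to 3.7 kcal/mol at B3LYP-D3(BJ)/def2-SVP, 8.4 kcal/mol at B3LYP/6-31G(d), 5.6 kcal/mol at B3LYP-D3(BJ)/def2-TZVP, 13.6 kcal/mol at ωB97X-D/def2-SVP and 15.6 kcal/mol at ωB97M-V/def2-TZVP.

What does each switch look like against the level at which the geometries were optimised? Take one switch at a time. Going from B3LYP-D3(BJ)/def2-SVP to B3LYP-D3(BJ)/def2-TZVP//B3LYP-D3(BJ)/def2-SVP, in electronic energy in the gas phase, raises the barrier, counted from the separated molecules, by 1.9 kcal/mol. Next, going from B3LYP-D3(BJ)/def2-SVP to B3LYP/6-31G(d)//B3LYP-D3(BJ)/def2-SVP, in electronic energy in the gas phase, raises the barrier, counted from the separated molecules, by 4.7 kcal/mol. And the third switch? Going from B3LYP-D3(BJ)/def2-SVP to ωB97X-D/def2-SVP//B3LYP-D3(BJ)/def2-SVP, in electronic energy in the gas phase, raises the barrier, counted from the separated molecules, by 9.9 kcal/mol.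

Where does the step lead once you pass the saddle point? The step has a reaction energy that comes to -50.1 kcal/mol between the minima at the two ends of the path, in electronic energy at B3LYP-D3(BJ)/def2-SVP in the gas phase. The same path has a reaction energy that comes to -51.5 kcal/mol between the minima at the two ends of the path, in electronic energy at ωB97M-V/def2-TZVP//B3LYP-D3(BJ)/def2-SVP in the gas phase.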